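I read the drawing first: `O=[C:1]=[C:3](Cl)Cl.C[C:5]#[C:7]c1ccoc1>>C[C:5]1=[C:7](c2ccoc2)[C:1](=O)[C:3]1(Cl)Cl`. C1 carries the oxygen and is bonded to C3. C3 carries two chlorines. That is one partner. In the other, C5 carries a methyl group and C7 carries a furan ring, joined through a ring carbon. C5 and C7 share the triple bond. On the right, C3 is bonded to C5 and C1 is bonded to C7. So C3-C5 and C1-C7 are the new bonds. C3-C1 drops to a single bond. C7-C5 is triple on the left and double on the right. The oxygen stays on C1, the chlorines stay on C3, the methyl group stays on C5 and the furan ring stays on C7. The product holds a four-membered ring.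

The step drawn here, read from left to right, is a [2+2] cycloaddition of a ketene with an alkyne to a cyclobutenone.

I fix the geometry now. The saddle point and the minima on both sides were optimised at B3LYP-D3(BJ)/def2-SVP. Every other level is a single point on those structures. What follows is electronic energy at B3LYP-D3(BJ)/def2-SVP in the gas phase, with each barrier counted from the separated molecules, wherever nothing else is named. I have two questions. What does each other level do to the barrier? And how high is the barrier at each of them?

I take the shifts first, one level at a time. I start from the geometry's own level, and in electronic energy in the gas phase, the change from B3LYP-D3(BJ)/def2-SVP to B3LYP/6-31G(d)//B3LYP-D3(BJ)/def2-SVP raises the barrier, counted from the separated molecules, by 6.3 kcal/mol. Now the next level, with that same basis set: in electronic energy in the gas phase, the change from B3LYP-D3(BJ)/def2-SVP to B3LYP-D3(BJ)/6-31G(d)//B3LYP-D3(BJ)/def2-SVP lowers the barrier, counted from the separated molecules, by 2.0 kcal/mol. I turn to another functional, and in electronic energy in the gas phase, the change from B3LYP-D3(BJ)/def2-SVP to M06-2X/6-311+G(d,p)//B3LYP-D3(BJ)/def2-SVP raises the barrier, counted from the separated molecules, by 5.0 kcal/mol. That functional stays for one further basis set, and in electronic energy in the gas phase, the change from B3LYP-D3(BJ)/def2-SVP to M06-2X/def2-TZVP//B3LYP-D3(BJ)/def2-SVP raises the barrier, counted from the separated molecules, by 7.2 kcal/mol. The last level shares its basis set with the geometry's own level, and in electronic energy in the gas phase, the change from B3LYP-D3(BJ)/def2-SVP to PBE0-D3(BJ)/def2-SVP//B3LYP-D3(BJ)/def2-SVP lowers the barrier, counted from the separated molecules, by 2.9 kcal/mol.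

Now the heights themselves, in that order. The geometry's own level shows a barrier of 8.2 kcal/mol at B3LYP-D3(BJ)/def2-SVP in the gas phase, in electronic energy, above the separated molecules. I write down a barrier of 14.5 kcal/mol at B3LYP/6-31G(d)//B3LYP-D3(BJ)/def2-SVP in the gas phase, in electronic energy, above the separated molecules. Next stands a barrier of 6.2 kcal/mol at B3LYP-D3(BJ)/6-31G(d)//B3LYP-D3(BJ)/def2-SVP in the gas phase, in electronic energy, above the separated molecules. Then comes a barrier of 13.2 kcal/mol at M06-2X/6-311+G(d,p)//B3LYP-D3(BJ)/def2-SVP in the gas phase, in electronic energy, above the separated molecules. After that I note a barrier of 15.4 kcal/mol at M06-2X/def2-TZVP//B3LYP-D3(BJ)/def2-SVP in the gas phase, in electronic energy, above the separated molecules. The list closes with a barrier of 5.3 kcal/mol at PBE0-D3(BJ)/def2-SVP//B3LYP-D3(BJ)/def2-SVP in the gas phase, in electronic energy, above the separated molecules.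

One more question remains. What separates the two sides of the drawing? I keep the order. The calculation starts with a -62.1 kcal/mol reaction energy at B3LYP-D3(BJ)/def2-SVP in the gas phase, in electronic energy, between the separate, relaxed molecules of the two sides. I write down a -56.6 kcal/mol reaction energy at B3LYP/6-31G(d)//B3LYP-D3(BJ)/def2-SVP in the gas phase, in electronic energy, between the separate, relaxed molecules of the two sides. Next stands a -64.5 kcal/mol reaction energy at B3LYP-D3(BJ)/6-31G(d)//B3LYP-D3(BJ)/def2-SVP in the gas phase, in electronic energy, between the separate, relaxed molecules of the two sides. Then comes a -59.5 kcal/mol reaction energy at M06-2X/6-311+G(d,p)//B3LYP-D3(BJ)/def2-SVP in the gas phase, in electronic energy, between the separate, relaxed molecules of the two sides. After that I note a -55.2 kcal/mol reaction energy at M06-2X/def2-TZVP//B3LYP-D3(BJ)/def2-SVP in the gas phase, in electronic energy, between the separate, relaxed molecules of the two sides. The list closes with a -70.8 kcal/mol reaction energy at PBE0-D3(BJ)/def2-SVP//B3LYP-D3(BJ)/def2-SVP in the gas phase, in electronic energy, between the separate, relaxed molecules of the two sides.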